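What did the forecaster have in front of it, and what was missing? It had two drawn molecules, the list of bonds that change, and the method to be used; it had no energy, no length and no bond order. To fix the names, partner A is `CC1[CH2:5][N:9]1[OH:8]`, which bears H8, C5, O8 and N9, and partner B is `[CH2:3]=[O:1]`, which bears O1 and C3. In partner A a ring of three atoms holds N9 and C5, and N9 carries a hydroxyl group made of O8 and H8. The product `CC([CH2:5][CH2:3][OH:1])[N:9]=[O:8]` has no ring. Reading one drawing against the other, C3-C5 forms and O1-H8 forms, while C5-N9 breaks and O8-H8 breaks. N9-O8 rises to a double bond, and C3-O1 drops to a single bond. At the saddle point the reacting atoms form a ring of six atoms.

How did the forecaster get from this to a barrier? The forecaster pictured a cyclic transfer of a group, with the small ring doing the work that a carbon-carbon double bond would do elsewhere. It reasoned that the ring bond to nitrogen should already be weakened in the reactant and should give way readily as the ring opens. It thought that the small aldehyde should be an unhindered and willing partner, with an oxygen able to accept the hydrogen. Against this, the forecaster argued that bringing two molecules together and attacking a ring carbon with another carbon should cost something. The barrier was therefore expected to be moderate.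

And the look of the saddle point? The forecaster reasoned that the reaction should release much energy, since a strong carbon-carbon bond would form and the ring would open. It inferred that the transition state should then come early. The new carbon-carbon contact was expected to be still long, and the hydroxyl bond to hydrogen was expected to be only slightly stretched.

What has to be known before anything else is the geometry. For the new carbon-carbon bond, the optimised saddle point has a C3-C5 distance of 2.19 Å at the transition state, against a C3-C5 distance of 1.54 Å at the product end of the path. The blind forecast of 2.20 Å for C3-C5 at the transition state was 0.01 Å too long, which counts as a hit. Next comes the hydrogen: where does it stand between its two oxygens? On the side of partner A the structure shows an O8-H8 distance of 1.19 Å, starting from an O8-H8 distance of 0.98 Å at the reactant end of the path. On this length, the blind forecast of 1.15 Å for O8-H8 at the transition state was 0.04 Å too short, which counts as a hit. On the other side the same structure has an O1-H8 distance of 1.21 Å, and the opening ring bond appears with a C5-N9 distance of 1.94 Å.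

What does the climb cost? A convention is needed here: barriers are counted from the separated molecules; unless something else is named they are given in electronic energy, in the gas phase, at ωB97M-V/def2-TZVP//B3LYP-D3(BJ)/def2-SVP. Splitting the climb between the two molecules at the level of the geometry, the 53.1 kcal/mol of electronic energy to distort partner A, the 10.2 kcal/mol of electronic energy to distort partner B and the electronic interaction energy of -37.6 kcal/mol between them add up to the barrier of 25.7 kcal/mol in electronic energy above the separated molecules at B3LYP-D3(BJ)/def2-SVP in the gas phase. For the whole climb the calculation finds a barrier of 35.1 kcal/mol in electronic energy above the separated molecules at ωB97M-V/def2-TZVP//B3LYP-D3(BJ)/def2-SVP in the gas phase. As to its height, the blind forecast of 28.0 kcal/mol for the barrier in electronic energy above the separated molecules at ωB97M-V/def2-TZVP//B3LYP-D3(BJ)/def2-SVP in the gas phase was 7.1 kcal/mol too low.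

How far along is the saddle point? Lengths alone do not answer that, and a second convention is needed: by bond order is meant the Wiberg bond order in the IAO basis, by charge the IAO charge, at B3LYP-D3(BJ)/def2-SVP. For the two forming bonds, the bond order of C3-C5 at the transition state, 0.41, and that of O1-H8, 0.42, are about the same. For the two breaking bonds, the bond order of C5-N9 at the transition state, 0.46, and that of O8-H8, 0.44, are about the same. Across all of them, the four forming and breaking bonds have made 46% of their change in bond order on average at the transition state, and the calculation assigns a synchronicity of 0.95 at the transition state. Regarding the place of the saddle point along the path, the blind forecast that the transition state would be early does not hold: the transition state is central.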